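`N[CH:1]1[CH2:3][NH:8][CH:4]1O`

The case turns on a ring of four atoms, C1, C3, N8 and C4, which is at once the ring of the reactant as drawn and the ring in which the reacting atoms stand at the transition state. The reactant is `NC1CNC1O`, with labels `N[CH:1]1[CH2:3][NH:8][CH:4]1O`. C1 bears an amino group and is bonded to the methylene carbon C3 and to C4. C4 bears a hydroxyl group and is bonded to the ring nitrogen N8, and N8 is bonded to C3, which completes the cycle.

The products are `N/[CH:1]=[CH:4]\O` and `[CH2:3]=[NH:8]`: the ring gives way to two fragments. C1-C3 breaks and C4-N8 breaks. These two bonds lie opposite each other in the ring. The two ring bonds that remain each end up inside one fragment: C4-C1 rises to a double bond in the fragment that keeps the amino and hydroxyl groups, and C3-N8 rises to a double bond in the small imine.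

The drawn structures leave several things open. How high is the barrier of such a cleavage? Where on the path does the transition state lie? At which point does each of the two breaking bonds reach the middle of its change? Does the path hold any intermediate stop? Each of these is a matter for the calculation, and the discussion below is limited to what it delivers.

Two conventions are needed at this point. For the energies, the level is B3LYP-D3(BJ)/def2-SVP in the gas phase and the energies are given in electronic energy, unless something else is named; a barrier is counted from the minimum at the reactant end of the path. For the bonds, the bond orders are of Wiberg's kind, in the IAO basis.

The place to begin is the reactant end of the stretch, with attention on the lengths and bond orders of the two breaking ring bonds: at 1% of the stretch of the path in which the bonds change the electronic energy at B3LYP-D3(BJ)/def2-SVP in the gas phase is 11.9 kcal/mol above the minimum at the reactant end of the path, with C1-C3 at 1.58 Å (bond order 0.98), C4-N8 at 1.63 Å (0.91).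

The same two bonds are then worth inspecting in the middle of the stretch, again with the energy beside their lengths and bond orders: at 50% of that stretch the energy is 68.3 kcal/mol, with C1-C3 at 1.88 Å (bond order 0.74), C4-N8 at 2.08 Å (0.54).

The progress of each bond has its own marker. In the computed path, C4-N8 reaches half of its change at 51% of the stretch of the path in which the bonds change. For the other bond, C1-C3 reaches half of its change at 60% of that stretch.

As to the position of the saddle point, the transition state comes at 61% of that stretch, and judged by how far the bond changes have come, the transition state is late. On the question of an intermediate stop, the path runs in one stage.

What remains is the height of the climb. The path's own level yields a barrier of 75.5 kcal/mol in electronic energy above the minimum at the reactant end of the path at B3LYP-D3(BJ)/def2-SVP in the gas phase. A single-point treatment on the same geometries returns a barrier of 77.6 kcal/mol in electronic energy above the minimum at the reactant end of the path at ωB97M-V/def2-TZVP//B3LYP-D3(BJ)/def2-SVP in the gas phase.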